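`CC(=O)[C:6]#[N+:2][O-:7].c1cncc([C:4]#[CH:9])c1`

Note to self: the ring to keep in view holds five reacting atoms at the saddle point, C6, N2, O7, C9 and C4, and the step as drawn is `CC(=O)[C:6]#[N+:2][O-:7].c1cncc([C:4]#[CH:9])c1>>CC(=O)[c:6]1[n:2][o:7][cH:9][c:4]1-c1cccnc1`. The step drawn here, read from left to right, is a 1,3-dipolar cycloaddition of a nitrile oxide to an alkyne.

The partner on the left is the nitrile oxide `CC(=O)[C:6]#[N+:2][O-:7]`. Its reacting chain runs C6, N2, O7. C6 is joined to N2 by a triple bond and N2 to O7 by a single bond; N2 carries the formal plus charge and O7 the formal minus charge. Its one substituent is an acetyl group, with the carbonyl carbon bonded directly to C6. Nothing inside the acetyl group changes as drawn.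

The partner on the right is the terminal alkyne `[CH:9]#[C:4]c1cccnc1`. This is a pyridine, with the alkyne on a ring carbon separated from the ring nitrogen by one other ring carbon. C4 is the alkyne carbon bonded to the pyridine ring, and C9 is the terminal alkyne carbon, which bears a hydrogen. C4-C9 is a triple bond. The bonds inside the pyridine ring stay as they are in the drawing.

Two bonds form. C6-C4 joins the carbon of the nitrile oxide to the alkyne carbon bearing the pyridine ring, and O7-C9 joins the oxygen to the alkyne carbon bearing the hydrogen. C6-N2 drops to a double bond. C4-C9 drops to a double bond. N2-O7 is drawn as a single bond on both sides. Every atom of both partners stays in the one product, and nothing leaves.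

The product `CC(=O)[c:6]1[n:2][o:7][cH:9][c:4]1-c1cccnc1` has a new isoxazole ring, with the acetyl group on C6, the pyridine ring on C4 and the hydrogen on C9, and its drawing carries no formal charges.

Both barriers count from the separated molecules, at B3LYP-D3(BJ)/def2-SVP, with geometries and harmonic frequencies of that level, as ideal gases at 298.15 K and 1 atm each; in this class two molecules meet at the saddle point. From electronic to Gibbs free energy a barrier adds three changes: zero-point energy, thermal enthalpy, and entropy times minus the temperature. The barrier goes from 10.6 kcal/mol in electronic energy to 23.3 kcal/mol in free energy: by +12.7 kcal/mol. Two molecules become one unit at the saddle point, so free motion turns into vibration: the entropy term alone comes to +12.6 kcal/mol. Over 118 counted reactions of the class: a median of +13.4 kcal/mol, +11.8 kcal/mol to +15.2 kcal/mol for four in five; here it lies inside that range. A margin of 1.8 kcal/mol around the electronic barrier plus 13.4 kcal/mol took in at least four in five of these reactions: keep it for a further reaction. For this reaction the sum is 24.0 kcal/mol, the computed barrier 23.3 kcal/mol: a gap of 0.7 kcal/mol, inside the margin.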